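What exactly is on the page? `C[Si](C)(C)C[C:1]1=[C:2](C#N)[C:9](=[O:8])[C:4](=[O:6])[O:3]1>>C[Si](C)(C)C[C:1]([C:2](C#N)=[C:9]=[O:8])=[O:3].[C-:4]#[O+:6]` The ring as drawn has five atoms: C1, C2, C9, C4 and O3. C1 carries the trimethylsilylmethyl group and C2 carries the cyano group, and a double bond joins these two ring carbons. C9 and C4 are neighbouring carbonyl carbons bearing O8 and O6, and O3 links C4 back to C1. Which bonds must go? Two bonds break, O3-C4 and C4-C9, and C4 leaves with O6 as carbon monoxide. In what remains, C9-C2 rises to a double bond, C2-C1 drops to a single bond and O3-C1 rises to a double bond.

The step drawn here, read from left to right, is a loss of carbon monoxide from a furan-2,3-dione to an alpha-oxoketene.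

How high should the climb be, judging from the structures alone? The forecaster reasoned that the cyano group on C2 should stabilise the developing ketene. It thought the silylmethyl group on C1 would act as a mild donor toward the emerging ketone. The forecaster judged that both groups should ease the barrier relative to a bare ring, but that breaking two sigma bonds should still exact a price. And the balance of the step? The forecaster reasoned that two sigma bonds would be traded for the triple bond of carbon monoxide, a ketene and a conjugated ketone. It expected the electronic energy of the step to lie on the uphill side.

What does the calculation say to all this? A number needs a frame first: the setting, unless another is named: electronic energy, ωB97M-V/def2-TZVP//B3LYP-D3(BJ)/def2-SVP, the gas phase, with a barrier measured from the reactant at its lowest located minimum. The calculation gives a 27.3 kcal/mol barrier above the reactant at its lowest located minimum, in electronic energy at ωB97M-V/def2-TZVP//B3LYP-D3(BJ)/def2-SVP in the gas phase. The blind forecast of 32.0 kcal/mol for the barrier in electronic energy above the reactant at its lowest located minimum at ωB97M-V/def2-TZVP//B3LYP-D3(BJ)/def2-SVP in the gas phase proved 4.7 kcal/mol too high.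

Is a bare electronic barrier the right quantity to quote? The next kinds of energy bring in the vibrations. With zero-point energy counted, the saddle point stands at a 24.6 kcal/mol barrier above the reactant at its lowest located minimum, in electronic energy with zero-point energy at ωB97M-V/def2-TZVP//B3LYP-D3(BJ)/def2-SVP in the gas phase. Passing to enthalpy, one meets a 25.3 kcal/mol barrier above the reactant at its lowest located minimum, in enthalpy at ωB97M-V/def2-TZVP//B3LYP-D3(BJ)/def2-SVP in the gas phase. In free energy, the harmonic treatment yields a 23.7 kcal/mol barrier above the reactant at its lowest located minimum, in free energy (harmonic, 1 atm) at ωB97M-V/def2-TZVP//B3LYP-D3(BJ)/def2-SVP in the gas phase.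

What of the softest vibrations? The treatment of low modes after Grimme gives each vibration an entropy between that of a harmonic oscillator and that of a free rotor, closer to the rotor the softer the vibration, while zero-point energy and enthalpy stay harmonic. This treatment yields a 23.9 kcal/mol barrier above the reactant at its lowest located minimum, in free energy (low modes after Grimme, 1 atm) at ωB97M-V/def2-TZVP//B3LYP-D3(BJ)/def2-SVP in the gas phase.

And the standard state? For the other standard state, the harmonic treatment has a 23.7 kcal/mol barrier above the reactant at its lowest located minimum, in free energy (harmonic, 1 M) at ωB97M-V/def2-TZVP//B3LYP-D3(BJ)/def2-SVP in the gas phase. The low-mode treatment has a 23.9 kcal/mol barrier above the reactant at its lowest located minimum, in free energy (low modes after Grimme, 1 M) at ωB97M-V/def2-TZVP//B3LYP-D3(BJ)/def2-SVP in the gas phase.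

Where does the step lead once the saddle point is passed? The path shows a reaction energy that comes to 14.6 kcal/mol between the minima at the two ends of the path, in electronic energy at ωB97M-V/def2-TZVP//B3LYP-D3(BJ)/def2-SVP in the gas phase. The geometry method shows a reaction energy that comes to 21.6 kcal/mol between the minima at the two ends of the path, in electronic energy at B3LYP-D3(BJ)/def2-SVP in the gas phase. The fragments show a reaction energy that comes to 16.6 kcal/mol between the separate, relaxed molecules of the two sides, in electronic energy at ωB97M-V/def2-TZVP//B3LYP-D3(BJ)/def2-SVP in the gas phase. The blind forecast of 6.0 kcal/mol for the reaction energy in electronic energy between the separate, relaxed molecules of the two sides at ωB97M-V/def2-TZVP//B3LYP-D3(BJ)/def2-SVP in the gas phase proved 10.6 kcal/mol too low.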